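Notes to self on this step. Start with what is drawn: the five-membered furan ring of `CS[c:6]1[cH:4][cH:3][cH:9]o1` carries a methylthio group on C6, right beside the ring oxygen, and C9, on the other side of that oxygen, bears only hydrogen. The partner `N#Cc1cccc([CH:7]=[O:2])c1` has its aldehyde group, C7 and O2, on a benzene ring that also carries a cyano group. The whole change is `CS[c:6]1o[cH:9][cH:3][cH:4]1.N#Cc1cccc([CH:7]=[O:2])c1>>CS[C@@:6]12O[C@@H:9]([CH:3]=[CH:4]1)[O:2][C@H:7]2c1cccc(C#N)c1`.

The step drawn here, read from left to right, is a hetero-Diels-Alder reaction of a diene with a heterodienophile.

Reading the drawing across: C6-C7 forms, C9-O2 forms, C7-O2 drops to a single bond, C6-C4 drops to a single bond, C3-C9 drops to a single bond, and C4-C3 rises to a double bond. The transition state is endo, and its reacting atoms form a ring of six atoms.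

The forecaster reasoned that this step should be costly on two counts. The furan ring would lose its ring stabilisation. The forecaster argued that the strong carbonyl double bond would recover less energy than in a normal cycloaddition. The new quaternary C6 and the bridged skeleton should add further cost. The forecaster expected a reaction roughly thermoneutral or slightly uphill in electronic energy. It expected the pairing of donor and acceptor to moderate the barrier.

Now the energies. Energies are given in electronic energy at ωB97M-V/def2-TZVP//B3LYP-D3(BJ)/def2-SVP in the gas phase and a barrier is counted from the separated molecules, unless something else is named. For the climb to the saddle point, the calculation gives a barrier of 22.6 kcal/mol in electronic energy above the separated molecules at ωB97M-V/def2-TZVP//B3LYP-D3(BJ)/def2-SVP in the gas phase.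

The blind forecast of 27.0 kcal/mol for the barrier in electronic energy above the separated molecules at ωB97M-V/def2-TZVP//B3LYP-D3(BJ)/def2-SVP in the gas phase was 4.4 kcal/mol too high.

Next, the spread across methods. Level after level on the same structures (the saddle point and the minima on both sides, from B3LYP-D3(BJ)/def2-SVP), the barrier in electronic energy above the separated molecules in the gas phase reads 21.4 kcal/mol at B3LYP-D3(BJ)/def2-SVP, 25.5 kcal/mol at B3LYP-D3(BJ)/def2-TZVP, 20.5 kcal/mol at M06-2X/6-31G(d), 17.3 kcal/mol at PBE0-D3(BJ)/def2-SVP and 22.6 kcal/mol at ωB97M-V/def2-TZVP. Take the shifts one at a time. Set against B3LYP-D3(BJ)/def2-SVP, B3LYP-D3(BJ)/def2-TZVP//B3LYP-D3(BJ)/def2-SVP raises the barrier, counted from the separated molecules, by 4.1 kcal/mol; both barriers are in electronic energy in the gas phase. Next, set against B3LYP-D3(BJ)/def2-SVP, PBE0-D3(BJ)/def2-SVP//B3LYP-D3(BJ)/def2-SVP lowers the barrier, counted from the separated molecules, by 4.1 kcal/mol; both barriers are in electronic energy in the gas phase. And then, set against B3LYP-D3(BJ)/def2-SVP, M06-2X/6-31G(d)//B3LYP-D3(BJ)/def2-SVP moves the barrier, counted from the separated molecules, by 0.9 kcal/mol: the two values count as about the same; both barriers are in electronic energy in the gas phase.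

The step ends in the bridged product `CS[C@@]12C=C[C@@H](O[C@H]1c1cccc(C#N)c1)O2`. The path closes with a 6.5 kcal/mol reaction energy in electronic energy between the minima at the two ends of the path at ωB97M-V/def2-TZVP//B3LYP-D3(BJ)/def2-SVP in the gas phase. The geometry's own method has a 14.1 kcal/mol reaction energy in electronic energy between the minima at the two ends of the path at B3LYP-D3(BJ)/def2-SVP in the gas phase. The separated molecules give a 1.5 kcal/mol reaction energy in electronic energy between the separate, relaxed molecules of the two sides at ωB97M-V/def2-TZVP//B3LYP-D3(BJ)/def2-SVP in the gas phase. The blind forecast of 2.0 kcal/mol for the reaction energy in electronic energy between the separate, relaxed molecules of the two sides at ωB97M-V/def2-TZVP//B3LYP-D3(BJ)/def2-SVP in the gas phase was 0.5 kcal/mol too high, which counts as a hit.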